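I start with what is drawn: `O=C1CC[N+:8](=[CH2:7])[N-:5]1.N#CC[C:3]#[CH:9]>>N#CC[C:3]1=[CH:9][CH2:7][N:8]2CCC(=O)[N:5]21`.

As drawn, from left to right, this step is a 1,3-dipolar cycloaddition of an azomethine imine to an alkyne.

The left partner first. It holds a five-membered ring, and that ring carries a carbonyl group. N8 sits in the ring and bears the formal plus charge. C7 is a methylene end outside the ring, double-bonded to N8. It carries two hydrogens. N5 bears the formal minus charge. N5 is bonded to N8 and to the carbonyl carbon. From N8 the other way round, the ring runs through two methylene groups to that same carbonyl carbon.

Now the right partner. C3 and C9 are the two alkyne carbons. C9 carries one hydrogen. C3 carries a methylene group, and that methylene group carries the cyano group.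

Next, the bonds. Two bonds form: C7-C9 and N5-C3. So the methylene end of the left partner meets the hydrogen-bearing end of the alkyne, and N5 meets the substituted end. A new ring closes through C3, C9, C7, N8 and N5. The old ring stays, and the two rings share N5 and N8. C7-N8 drops to a single bond. C9-C3 is drawn triple on the left and double on the right. The formal charges on N5 and N8 are gone on the right. The cyano group and the carbonyl group stay as drawn.

That is all the drawing gives me. I fix the conventions now. Unless something else is named, an energy here is an electronic energy at B3LYP-D3(BJ)/def2-SVP in the gas phase and a barrier is counted from the complex of the two partners. Also, bond orders are Wiberg bond orders in the IAO basis.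

I take C7-C9 and N5-C3 as my two gauges. Once 1% of the stretch of the path in which the bonds change lies behind, the electronic energy at B3LYP-D3(BJ)/def2-SVP in the gas phase has come to 7.3 kcal/mol above the complex of the two partners; C7-C9 measures 2.66 Å (bond order 0.06), N5-C3 measures 2.66 Å (0.05).

How high is the barrier to making C7-C9 and N5-C3? The calculation finds a barrier that comes to 14.9 kcal/mol in electronic energy above the complex of the two partners at B3LYP-D3(BJ)/def2-SVP in the gas phase. Beside it stands a barrier that comes to 18.1 kcal/mol in electronic energy above the complex of the two partners at ωB97M-V/def2-TZVP//B3LYP-D3(BJ)/def2-SVP in the gas phase.

Where on the way to C7-C9 and N5-C3 does the transition state lie? The transition state comes at 34% of the stretch of the path in which the bonds change.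

What do C7-C9 and N5-C3 look like there? Once 34% of the stretch of the path in which the bonds change lies behind, the electronic energy at B3LYP-D3(BJ)/def2-SVP in the gas phase has come to 14.9 kcal/mol above the complex of the two partners; C7-C9 measures 2.16 Å (bond order 0.36), N5-C3 measures 2.34 Å (0.23).

How far have the forming bonds C7-C9 and N5-C3 come at that saddle point? The two forming bonds have made 28% of their change in bond order at the transition state, on average: by that measure (under 40% early, over 60% late) it is early; where it lies on the way, in per cent of the stretch, is another measure. The path runs in one stage.

I go back to C7-C9 and N5-C3 once more. Once 97% of the stretch of the path in which the bonds change lies behind, the electronic energy at B3LYP-D3(BJ)/def2-SVP in the gas phase has come to 37.5 kcal/mol below the complex of the two partners; C7-C9 measures 1.54 Å (bond order 0.99), N5-C3 measures 1.52 Å (0.97). The path goes on beyond the point at 97% of that stretch: the energy there is still 11.9 kcal/mol above the minimum at the product end of the path. For the whole step I have a reaction energy of -49.4 kcal/mol in electronic energy between the minima at the two ends of the path at B3LYP-D3(BJ)/def2-SVP in the gas phase.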